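I start at the reactant end, with the whole change drawn: `C[C:5](C)=[C:2](N)/[C:1](C)=[CH:8]\N>>C[C:5]1(C)[C@:2]2(N)[C@@H:8](N)[C@@:1]21C`.

What do I have on the left? A chain of four carbons in a row: C5, C2, C1, C8. C5 carries two methyl groups and is double-bonded to C2. C2 carries an amino group and is singly bonded to C1. C1 carries a methyl group and is double-bonded to C8. C8 carries a hydrogen and an amino group. That is my reading of the reactant, and I commit to it.

What must change to reach the right side? C2-C8 forms. C1-C5 forms. C2-C5 drops to a single bond. C1-C8 drops to a single bond. Every substituent stays on its carbon. The product as drawn holds two three-membered rings that share one bond. In it C2 is bonded to C1, C5, C8 and its amino nitrogen. C1 is bonded to C2, C5, C8 and its methyl carbon. The drawing also fixes the configuration at C1, C2 and C8. At the transition state the reacting atoms form a ring of four atoms.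

Three things stay open for me: how high the path climbs, where its top lies, and in what order the two new bonds come. I need my terms in place, and I fix them now. The level is B3LYP-D3(BJ)/def2-SVP in the gas phase and the energies are given in electronic energy, unless something else is named; a barrier is counted from the minimum at the reactant end of the path. By bond order is meant the Wiberg bond order in the IAO basis, by charge the IAO charge.

I go along the path and watch two pairs of atoms: C2 and C8, then C1 and C5. At 25% of the stretch of the path in which the bonds change the electronic energy at B3LYP-D3(BJ)/def2-SVP in the gas phase is 56.1 kcal/mol above the minimum at the reactant end of the path, with C2-C8 at 2.11 Å (bond order 0.21), C1-C5 at 2.41 Å (0.18).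

Do the two new bonds change together or one after the other? Along the path C1-C5 lags behind C2-C8.

At what place does each new bond reach half of its change? C2-C8 reaches half of its change at 41% of the stretch of the path in which the bonds change, and C1-C5 reaches half of its change at 60% of that stretch.

Where does the transition state lie? The transition state comes at 63% of that stretch, and judged by how far the bond changes have come, the transition state is late.

How high is that top? The calculation gives a 73.2 kcal/mol barrier in electronic energy above the minimum at the reactant end of the path at B3LYP-D3(BJ)/def2-SVP in the gas phase. Beside it stands a 73.9 kcal/mol barrier in electronic energy above the minimum at the reactant end of the path at ωB97M-V/def2-TZVP//B3LYP-D3(BJ)/def2-SVP in the gas phase.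

Now I turn to C2-C8 and C1-C5 once more. At 75% of the stretch of the path in which the bonds change the electronic energy at B3LYP-D3(BJ)/def2-SVP in the gas phase is 71.8 kcal/mol above the minimum at the reactant end of the path, with C2-C8 at 1.57 Å (bond order 0.83), C1-C5 at 2.04 Å (0.61).

The point at 75% of that stretch is not the path's end: its energy stands 39.2 kcal/mol above the minimum at the product end of the path. The step as a whole has a reaction energy in electronic energy between the minima at the two ends of the path at B3LYP-D3(BJ)/def2-SVP in the gas phase that comes to 32.6 kcal/mol.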